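Take the two molecules as drawn. In `O=[C:6]=[CH:4]F` the terminal carbon C4 carries a fluorine and a hydrogen, and the central carbon C6 carries its own oxygen. In `[O:9]=[CH:8]c1cccc(C(F)(F)F)c1` the aldehyde carbon C8 carries a hydrogen and an aryl ring, with a trifluoromethyl group in the meta position of that ring. What has to happen? C4-C8 forms and C6-O9 forms, while C4-C6 drops to a single bond and C8-O9 drops to a single bond.

As drawn, from left to right, this step is a [2+2] cycloaddition of a ketene with a carbonyl compound to a beta-lactone.

How high should the climb be? The forecaster reasoned that the uncatalysed gas-phase approach would leave charge separation at the saddle point unstabilised. The fluorine on C4 should make that end a poorer nucleophile and push the barrier up. The forecaster expected the trifluoromethyl group to make C8 a better electrophile and the aryl ring to support positive charge at C8.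

And the whole step? The forecaster reasoned that trading the two pi bonds for two new single bonds would release energy, with the ketene becoming an ester-type carbonyl. Closing a four-membered ring and losing the conjugation of the aldehyde with the aryl ring should cost something in return. The net result was expected to be clearly downhill.

So what are we counting? Barriers are counted from the separated molecules; unless something else is named they are given in electronic energy, in the gas phase, at ωB97M-V/def2-TZVP//B3LYP-D3(BJ)/def2-SVP. For the climb from the two molecules, the calculation gives an 11.1 kcal/mol barrier in electronic energy above the separated molecules at ωB97M-V/def2-TZVP//B3LYP-D3(BJ)/def2-SVP in the gas phase. On the height of this step, the blind forecast of 33.0 kcal/mol for the barrier in electronic energy above the separated molecules at ωB97M-V/def2-TZVP//B3LYP-D3(BJ)/def2-SVP in the gas phase was 21.9 kcal/mol too high. The energy of the whole step comes out as a -41.7 kcal/mol reaction energy in electronic energy between the separate, relaxed molecules of the two sides at ωB97M-V/def2-TZVP//B3LYP-D3(BJ)/def2-SVP in the gas phase. The blind forecast of -24.0 kcal/mol for the reaction energy in electronic energy between the separate, relaxed molecules of the two sides at ωB97M-V/def2-TZVP//B3LYP-D3(BJ)/def2-SVP in the gas phase was 17.7 kcal/mol too high.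

Now keep the same saddle point and switch the kind of energy. With zero-point energy included you reach a 12.6 kcal/mol barrier in electronic energy with zero-point energy above the separated molecules at ωB97M-V/def2-TZVP//B3LYP-D3(BJ)/def2-SVP in the gas phase. Going from electronic energy to electronic energy with zero-point energy at B3LYP-D3(BJ)/def2-SVP in the gas phase raises the barrier, counted from the separated molecules, by 1.5 kcal/mol.

The enthalpy of activation is the heat content of the saddle point minus that of the separated molecules, with zero-point and thermal energy included. For this step you get a 12.0 kcal/mol barrier in enthalpy above the separated molecules at ωB97M-V/def2-TZVP//B3LYP-D3(BJ)/def2-SVP in the gas phase. Going from electronic energy to enthalpy at B3LYP-D3(BJ)/def2-SVP in the gas phase moves the barrier, counted from the separated molecules, by 0.9 kcal/mol, which counts as about the same.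

What about free energy? Here you find a 24.7 kcal/mol barrier in free energy (harmonic, 1 atm) above the separated molecules at ωB97M-V/def2-TZVP//B3LYP-D3(BJ)/def2-SVP in the gas phase. Going from electronic energy to free energy (harmonic, 1 atm) at B3LYP-D3(BJ)/def2-SVP in the gas phase raises the barrier, counted from the separated molecules, by 13.6 kcal/mol. Treating the low modes after Grimme brings a 25.8 kcal/mol barrier in free energy (low modes after Grimme, 1 atm) above the separated molecules at ωB97M-V/def2-TZVP//B3LYP-D3(BJ)/def2-SVP in the gas phase. Switch the standard state and you have a 22.8 kcal/mol barrier in free energy (harmonic, 1 M) above the separated molecules at ωB97M-V/def2-TZVP//B3LYP-D3(BJ)/def2-SVP in the gas phase, or, with the Grimme treatment, a 23.9 kcal/mol barrier in free energy (low modes after Grimme, 1 M) above the separated molecules at ωB97M-V/def2-TZVP//B3LYP-D3(BJ)/def2-SVP in the gas phase.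

Next, hold the geometries fixed and switch only the method: the barrier in electronic energy above the separated molecules in the gas phase, always with the saddle point and the minima on both sides as optimised at B3LYP-D3(BJ)/def2-SVP, comes to 5.7 kcal/mol at B3LYP-D3(BJ)/def2-SVP, 11.7 kcal/mol at M06-2X/6-311+G(d,p), 5.3 kcal/mol at PBE0-D3(BJ)/def2-TZVP and 11.1 kcal/mol at ωB97M-V/def2-TZVP. In electronic energy in the gas phase, the change from B3LYP-D3(BJ)/def2-SVP to M06-2X/6-311+G(d,p)//B3LYP-D3(BJ)/def2-SVP raises the barrier, counted from the separated molecules, by 6.0 kcal/mol. In electronic energy in the gas phase, the change from B3LYP-D3(BJ)/def2-SVP to PBE0-D3(BJ)/def2-TZVP//B3LYP-D3(BJ)/def2-SVP moves the barrier, counted from the separated molecules, by 0.4 kcal/mol, which counts as about the same.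

Last, surround the molecules with a solvent. Going from the gas phase to a conductor-like polarizable continuum model of toluene at B3LYP-D3(BJ)/def2-SVP, in electronic energy, moves the barrier, counted from the separated molecules, by 0.4 kcal/mol, which counts as about the same. Going from the gas phase to the SMD (solvation model based on density) continuum model of toluene at B3LYP-D3(BJ)/def2-SVP, in electronic energy, moves the barrier, counted from the separated molecules, by 0.7 kcal/mol, which counts as about the same. Going from the gas phase to a conductor-like polarizable continuum model of acetonitrile at B3LYP-D3(BJ)/def2-SVP, in electronic energy, lowers the barrier, counted from the separated molecules, by 1.1 kcal/mol. Going from the gas phase to the SMD (solvation model based on density) continuum model of acetonitrile at B3LYP-D3(BJ)/def2-SVP, in electronic energy, lowers the barrier, counted from the separated molecules, by 1.9 kcal/mol.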